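Hydrogen and one acyl group are all that sit on the reacting carbons in `[CH:7]#[N+:4][CH2-:9].CC(C)C(=O)[CH:1]=[CH2:8]>>CC(C)C(=O)[C@@H:1]1[CH2:9][N:4]=[CH:7][CH2:8]1`. As drawn, from left to right, this step is a 1,3-dipolar cycloaddition of a nitrile ylide to an alkene.

The ylide `[CH:7]#[N+:4][CH2-:9]` is a chain of three heavy atoms with no substituent beyond hydrogen. C7 is a terminal carbon with one hydrogen, joined by a triple bond to N4, which bears a formal positive charge. N4 is joined by a single bond to C9, a methylene end with a formal negative charge. The two carbon ends of this chain are the atoms that react. The alkene `CC(C)C(=O)[CH:1]=[CH2:8]` has two different ends. C8 is a terminal methylene carbon with two hydrogens. C1 carries one hydrogen and the carbonyl carbon of the ketone, and the isopropyl group stands on the other side of that carbonyl group, two bonds from C1. Neither the carbonyl oxygen nor the isopropyl group is among the labelled atoms. Two bonds form: C7-C8 forms between the terminal carbon of the ylide and the methylene end of the alkene, and C9-C1 forms between the methylene end of the ylide and the alkene carbon that bears the ketone. C8-C1 drops to a single bond. The product `CC(C)C(=O)[C@@H:1]1[CH2:9][N:4]=[CH:7][CH2:8]1` has a new five-membered ring, made of C1, C9, N4, C7 and C8, and no formal charges. The ring keeps one carbon-nitrogen double bond, the remainder of the triple bond of the ylide. C7 keeps its hydrogen, C8 and C9 are ring methylene carbons, and C1 is a stereocentre that bears the ketone and one hydrogen.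

Electronic energies in the gas phase, barriers from the complex of the two partners; both levels on geometries from B3LYP-D3(BJ)/def2-SVP. At B3LYP-D3(BJ)/def2-SVP the saddle point lies 3.7 kcal/mol below the separated molecules and above the complex to which they first bind, 5.7 kcal/mol below them: the barriers here count from that complex. One caution: in a basis of this size each partner borrows the other's basis functions once the two are close, which lowers the complex and the transition state by a few kcal/mol against the separated molecules (basis-set superposition). +1.4 kcal/mol: by so much this step's barrier moves from B3LYP-D3(BJ)/def2-SVP, 2.0 kcal/mol, to ωB97M-V/def2-TZVP, 3.4 kcal/mol. Among the 193 steps of its class computed alike the median move is +1.3 kcal/mol; between +0.5 kcal/mol and +1.9 kcal/mol lie eight of ten: this step lies inside that span. In eight of ten or more of these steps the class's median, added to the barrier at B3LYP-D3(BJ)/def2-SVP, gave the barrier at ωB97M-V/def2-TZVP to within 0.8 kcal/mol: on a next step of the class computed alike allow for that much. For this step too the sum came within the allowance: 3.3 kcal/mol, 0.1 kcal/mol from its barrier at ωB97M-V/def2-TZVP; without the median added the miss is 1.4 kcal/mol; this step is itself among the 193 steps counted.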